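The bonds to be made in `C/[N+:7]([CH2-:1])=[CH:10]/[C:6](C)=[O:9].CO[C:5]#[CH:4]>>CO[C:5]1=[CH:4][CH2:1][N:7](C)[C@H:10]1[C:6](C)=[O:9]` are C10-C5 and C1-C4. The step drawn here, read from left to right, is a 1,3-dipolar cycloaddition of an azomethine ylide to an alkyne. The ylide is a chain of three atoms, C1, N7 and C10: C1 is a methylene end with a formal negative charge, and N7 carries a formal positive charge, a methyl group and a double bond to C10. C10 bears one hydrogen and an acetyl group, whose carbonyl carbon is C6 and whose oxygen is O9. The alkyne is methoxyacetylene: C5 carries the methoxy group, and C4, the terminal carbon, carries one hydrogen. C5-C4 drops to a double bond in the product, a neutral ring of five atoms, C5, C4, C1, N7 and C10, in which N7 is an amine nitrogen with single bonds to C1, C10 and its methyl group. C10 is a stereocentre in the product, with one configuration drawn. Barriers are told in electronic energy, at B3LYP-D3(BJ)/def2-SVP; no structure was relaxed in a solvent model: each such model acts on the gas-phase geometries as they are; every barrier is taken from the separated molecules. This step's barrier stands at 2.0 kcal/mol in the gas phase and at 5.3 kcal/mol in a conductor-like polarizable continuum model of acetonitrile, and the shift is +3.3 kcal/mol. In the class as counted, 142 steps, this change of medium moves the barrier by +2.6 kcal/mol in the median; +1.8 kcal/mol to +3.2 kcal/mol covers eight of ten steps; this step, itself counted, lies above that span. With a further step of the class in view, the barrier in the gas phase plus 2.6 kcal/mol serves as the estimate of the one in the conductor-like model of acetonitrile; the margin that goes with the estimate is 0.8 kcal/mol, the farthest that the span runs from its median; that margin is on the change of medium alone. For the step at hand, 2.0 kcal/mol plus 2.6 kcal/mol gives 4.6 kcal/mol; computed in the conductor-like model of acetonitrile, the barrier is 5.3 kcal/mol, so that 0.7 kcal/mol lies between the two, inside the margin; without the 2.6 kcal/mol of the rule the gap is 3.3 kcal/mol; the margin goes by the span's longer side, so a step past the end that lies nearer the median may still be inside it.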